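How long is the new carbon-carbon bond at the transition state of this step, and how high is the barrier to reaching it? The step as drawn is `c1nc2n(cnc2c(n1)O)[C@@H]1C[C@H]2C[C@](C(=O)O)(O[C@H]2C1)[CH2:8].[CH:4](=[CH2:1])C#N>>[C@H]12C[C@@]([CH2:8][CH2:1][CH:4]C#N)(O[C@H]1C[C@H](n1cnc3c1ncnc3O)C2)C(=O)O`. The change drawn is an attack of a carbon radical on an alkene with an acceptor group.

In the substrate, C8 is a methylene carbon with an unpaired electron, bonded to a ring carbon that also bears the carboxylic acid group and the oxygen of a five-membered ring. The nitrogen heterocycle is attached to the fused carbocyclic ring, several bonds from C8. In the acrylonitrile, C1 is the unsubstituted methylene end of the alkene, and C4 carries the cyano group. One bond forms, C8-C1, and C1-C4 drops to a single bond. The drawn structures show no bond breaking. In the product, C4 bears the cyano group and the unpaired electron.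

Two questions about the geometry are open. How close do C8 and C1 stand at the saddle point? How far has C1-C4 stretched there from its length in the reactant? The transition state has a C8-C1 separation of 2.32 Å at the transition state and C1-C4 measuring 1.35 Å in the transition structure. Set against these are C1-C4 measuring 1.33 Å at the reactant end, C1-C4 measuring 1.49 Å at the end of the path and C8-C1 measuring 1.52 Å at the path's end.

What does reaching that geometry cost, and where does the step finish? For the energies, barriers count from the complex of the two partners, in gas-phase free energy (Grimme's treatment of low modes, at 298 K and 1 atm). OrbMol v2 (a neural network potential) provided both energies and geometries. The calculation finds a barrier that comes to 8.4 kcal/mol. The step as drawn carries a reaction energy of -26.2 kcal/mol between the path's two minima. The start is one located arrangement of the partners, in one conformer, which need not be the lowest. The potential was built to copy ωB97M-V in def2-TZVPD.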